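`[H]/N=[C:5](/C)[CH:6](C)/[C:3](O)=[N:2]/C`

The open-chain reactant carries a methyl group and an imine nitrogen with one hydrogen on C5, a methyl group and one hydrogen on C6, and a hydroxyl group on C3, whose double bond runs to N2, the nitrogen that bears a methyl group: `[H]/N=[C:5](/C)[CH:6](C)/[C:3](O)=[N:2]/C>>[H]/N=[C:5](/C)[N:2](C)/[C:3](O)=[CH:6]\C`. In this step a carbon-nitrogen bond forms, a carbon-carbon bond breaks, a carbon-carbon single bond becomes a double bond and a carbon-nitrogen double bond becomes a single bond; the steps of its class, steps that start from one molecule, taken from a public data set and computed anew, all share this pattern of bonds between the same elements. For the class it counts which bonds change and which of them share an atom, nothing else in the molecule; no member has more than 10 non-hydrogen atoms. Neither structure carries a formal charge, neither contains a ring, and the two are isomers. Along the reactant's chain, C5 is joined to C6, C6 to C3 and C3 to N2, which places C5 and N2 at the two ends of a run of four atoms. N2-C5 forms and C5-C6 breaks, so C5, with its methyl group and its imine nitrogen, is bonded to N2 in the product in place of C6. In the same step C3-C6 rises to a double bond and N2-C3 drops to a single bond. The reacting atoms N2, C3, C6 and C5 form a ring of four atoms at the saddle point. In the product N2 bears three carbons: its methyl group, C3 and C5. C3 carries the hydroxyl group and a double bond to C6, and C6 holds one hydrogen and one methyl group. The two barriers told here count from the minimum at the reactant end of the path; in this class one molecule passes through the saddle point; all at B3LYP-D3(BJ)/def2-SVP in the gas phase, the geometries and harmonic frequencies too. The zero-point energy is the vibrational energy left at absolute zero; the saddle point's share less the starting point's is added to the electronic barrier. A correction of -2.0 kcal/mol leads from this step's barrier of 57.1 kcal/mol in electronic energy to 55.1 kcal/mol with zero-point energy. Counted over 281 of the class's steps, the correction has a median of -2.1 kcal/mol; the middle four fifths reach from -3.2 kcal/mol to -1.4 kcal/mol; the step told here lies inside that range. With only the electronic barrier of a further step in hand: take off 2.1 kcal/mol, keep 1.1 kcal/mol as margin; at least four of five counted steps lay inside. The rule's answer for this step is 55.0 kcal/mol, the calculated barrier 55.1 kcal/mol; they part by 0.1 kcal/mol: inside the margin.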